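Groups beside the moving bond come first, and my opening drawing is `[c:8]1([cH:2]cc2cccc(c2[c:3]1O)OC)-[c:7]1[cH:4]c(c2c(c(OC)ccc2)[c:1]1[OH:5])-c1c(O)c2c(cccc2cc1)OC`, molecule A. Around C7-C8 of molecule A, C3 bears a hydroxy group, C2 bears a hydrogen, C1 bears a hydroxy group and C4 bears a hydrogen. Both of those ring carbons sit in naphthalene units, and each unit carries a methoxy group out on its far ring. A third naphthalene unit, with its own hydroxy and methoxy groups, hangs off the carbon next to C4.

My second drawing is `[cH:13]1c(cc[c:12]([c:11]1-[c:15]1[n:9](-[c:16]2ccc(S(=O)(N)=O)cc2)nc([cH:14]1)-c1ccc(Cl)cc1)O)O`, molecule B. Around C15-C11 of molecule B, N9 bears an aryl ring, C14 bears a hydrogen, C12 bears a hydroxy group and C13 bears a hydrogen. Here C15 belongs to a pyrazole ring, with N9 as the ring nitrogen beside it, and C11 belongs to a benzene ring. That benzene ring holds a second hydroxy group on the carbon next to C13. The aryl ring on N9 is a benzene ring joined through C16, with a sulfonamide group opposite C16, and a chlorophenyl group sits on the pyrazole carbon next to C14.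

In both drawings the moving bond links aromatic carbons, and each ring at that bond offers one edge with a hydrogen and one edge with a substituent. The differences at the bond are these: molecule A has naphthalene on both sides and a hydroxy group on each substituted edge, while molecule B pairs a pyrazole with a benzene ring and an aryl-bearing nitrogen with a hydroxy group. In each the step is a turn around the bond linking two aromatic rings, through the flat form. For these notes I keep the same habit for both molecules, geometry first and then energy. OrbMol v2 (a neural network potential) supplied both energies and geometries.

Take molecule A first, edge by edge. At the saddle point C1 of molecule A faces C2 and C4 faces C3. At the saddle point, where C1 of molecule A meets C2, O5···H2 is down to 1.91 Å. The twist about C7-C8 of molecule A is about 55° at the start, 0° in the transition structure and about 60° at the end.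

Now the energy bookkeeping. Numbers mean gas-phase electronic energy, measured from the first minimum. My first entry is a 10.9 kcal/mol barrier for molecule A. One starting conformer of each molecule was followed. The end of molecule A lies at 0.3 kcal/mol against the start, which counts as level.

Over to the pyrazole and benzene pair, read in the same order. Going through the plane brings N9 of molecule B past C13 and C14 past C12. On the edge where N9 of molecule B faces C13, the closest contact at the saddle point is C16···H13 at 2.27 Å. The twist of one ring against the other of molecule B is about 55° at the start, 0° at the saddle point and about 55° at the end. The group joined through C16-N9 of molecule B turns as well. That group is the sulfonamide-bearing benzene ring from the drawing. The companion figure to set beside the first entry is a climb of 5.6 kcal/mol to the saddle point for molecule B. End minus start of molecule B comes to 0.0 kcal/mol, and the two count as level. The potential imitates ωB97M-V/def2-TZVPD. That covers where the figures come from. A single transition state was located in each molecule, and more may exist. Before I put the figures together, a last look at the drawings: the third naphthalene unit in molecule A and the chlorophenyl and sulfonamide groups in molecule B all sit away from the bond. The molecules differ in more than the groups next to the axis. Now the last line of these notes sets the figures side by side. Molecule B passes over a barrier 5.3 kcal/mol lower than that of molecule A.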